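`CC(C)(C(F)(F)F)[C:8]#[CH:1].C1CO[BH:3]O1`

Start with what sits on the reacting atoms. The alkyne is terminal: C1 bears one hydrogen, and C8 bears a quaternary carbon with two methyl groups and a trifluoromethyl group on it. That places the three fluorines on a carbon two bonds away from C8, with only carbon attached to C8 itself. The other molecule is a ring of five atoms: one boron, two oxygens and two methylene carbons. B3 bears H3 and the two ring oxygens, and H3 is the only hydrogen on boron. Both reactants are neutral as drawn, and so is the product.

Written out, the step is `CC(C)(C(F)(F)F)[C:8]#[CH:1].C1CO[BH:3]O1>>CC(C)(C(F)(F)F)[C:8](=[CH2:1])[B:3]1OCCO1`. The step drawn here, read from left to right, is a hydroboration of an alkyne by a free monomeric borane, boron and hydrogen adding to one side over four centres.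

Two bonds form and one breaks. C8-B3 is the new bond to boron, at the carbon that bears the quaternary group. C1-H3 is the new bond to hydrogen, at the terminal carbon. B3-H3 breaks. C8-C1 is triple on the left of the arrow and double on the right. The product is an alkene with a methylene end: C1 now bears two hydrogens, the former H3 among them, C8 bears boron beside the quaternary carbon, and B3 bears C8 where it bore H3.

In this class two molecules meet at the saddle point; its barriers here are measured from the separated molecules, at B3LYP-D3(BJ)/def2-SVP, on that level's own geometries and harmonic frequencies, each gas ideal at 1 atm, 298.15 K. The Gibbs free energy of activation is the electronic barrier plus the changes in zero-point energy and thermal enthalpy, plus the entropy term, which is minus the temperature times the change in entropy. The electronic barrier of this step, 29.6 kcal/mol, becomes 42.3 kcal/mol in free energy: the correction amounts to +12.7 kcal/mol. The entropy term alone comes to +13.0 kcal/mol: at the saddle point two molecules move as one unit, and free motion has turned into vibration. 76 steps of the class are counted: their median correction is +13.5 kcal/mol, and four of five run from +10.9 kcal/mol to +14.5 kcal/mol; this step's correction lies inside that range. An estimate for a further step of the class: its electronic barrier and 13.5 kcal/mol on top, give or take 2.6 kcal/mol; at least four counted steps in five bear that out. Checked on this step itself: 43.1 kcal/mol from the rule, 42.3 kcal/mol from the calculation, a distance of 0.8 kcal/mol, inside the margin.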